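The substituents stand out in `C[C:1]1=[CH:8][C@H:3](Br)[O:6]1>>C[C:1](/[CH:8]=[CH:3]\Br)=[O:6]`: a methyl group sits on C1, a single hydrogen on C8, and a bromine atom with a hydrogen on C3. As drawn, from left to right, this step is a four-electron ring opening of a 2H-oxete. The reactant holds a ring of four atoms, linked from C1 to C8, from C8 to C3, from C3 to O6 and from O6 back to C1. O6 is the one heteroatom of the ring and is bonded to both C1 and C3. C1 and C8 share the one double bond of the ring. C1 therefore carries three neighbours: the methyl carbon, O6 and C8. C3 is the saturated ring carbon, and with bromine, hydrogen, O6 and C8 on it, it is the one stereocentre drawn in the reactant. The bromine atom thus stands on one of the two carbons bonded to the ring oxygen, and the methyl group on the other. Between the two structures, O6-C3 breaks, and this opens the ring. O6-C1 rises to a double bond. C8-C3 rises to a double bond. C1-C8 drops to a single bond. The step has one molecule on each side of the arrow, with the same atoms on both. The bond from C1 to the methyl carbon and the bond from C3 to bromine stand in both structures as drawn. The product is an open chain with a carbonyl group at C1 and a bromine-bearing alkene carbon at C3, with bromine and C1 drawn on the same side of the C8-C3 double bond. Barriers from the reactant at its lowest located minimum, in electronic energy, in the gas phase, on geometries optimised at B3LYP-D3(BJ)/def2-SVP. 31.2 kcal/mol at B3LYP-D3(BJ)/def2-SVP, 35.7 kcal/mol at ωB97M-V/def2-TZVP: this step's barrier moves by +4.5 kcal/mol between the two. The class's own record, 206 steps computed alike: a median move of +3.3 kcal/mol, eight of ten from +2.5 kcal/mol to +4.7 kcal/mol: this step lies inside that span. The barrier at B3LYP-D3(BJ)/def2-SVP with the class's median added came within 1.4 kcal/mol of the barrier at ωB97M-V/def2-TZVP in eight of ten or more of these steps: allow for as much on a next step of the class. On this step itself 31.2 kcal/mol with the median added gives 34.5 kcal/mol, 1.2 kcal/mol from the 35.7 kcal/mol at ωB97M-V/def2-TZVP: within that allowance.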